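`C1CC1[N+:3](=[CH2:8])[O-:5].CC(C)OC[C:2]#[CH:9]`

Five atoms make the ring I have to watch: C8, N3, O5, C9 and C2. The bonds I care about lie in that ring. The reaction as drawn is `C1CC1[N+:3](=[CH2:8])[O-:5].CC(C)OC[C:2]#[CH:9]>>CC(C)OC[C:2]1=[CH:9][O:5][N:3](C2CC2)[CH2:8]1`.

As drawn, from left to right, this step is a 1,3-dipolar cycloaddition of a nitrone to an alkyne.

I read the left side. In `[CH2:8]=[N+:3]([O-:5])C1CC1`, N3 carries the cyclopropyl group. N3 has a double bond to C8 and a single bond to O5. N3 bears the positive formal charge and O5 the negative one. C8 carries two hydrogens. In `[CH:9]#[C:2]COC(C)C`, C2 and C9 share the triple bond. C9 carries a hydrogen. C2 carries a methylene group, and that methylene is joined to an ether oxygen with an isopropyl group on it.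

Now the right side. In `CC(C)OC[C:2]1=[CH:9][O:5][N:3](C2CC2)[CH2:8]1`, the ring runs N3, C8, C2, C9, O5 and back to N3. C8, N3 and O5 come from one partner, C2 and C9 from the other. N3 sits between O5 and C8. C2 sits between C8 and C9. Two bonds form: C8-C2 and O5-C9. C8-N3 drops to a single bond. C2 and C9 stay joined, now by a double bond. The hydrogen stays on C9. N3 keeps its cyclopropyl group and C2 keeps its side chain. The formal charges are gone.

I fix my terms now. Energies are given in electronic energy at B3LYP-D3(BJ)/def2-SVP in the gas phase and a barrier is counted from the complex of the two partners, unless something else is named. The bond orders are of Wiberg's kind, in the IAO basis and the charges are IAO charges.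

Three questions are open for me. I take them one at a time.

Where on the path does the transition state lie? The transition state is reached at 40% of the stretch of the path in which the bonds change. At that point I look at C8 and C2, then at O5 and C9. The point at 40% of the stretch of the path in which the bonds change has an electronic energy at B3LYP-D3(BJ)/def2-SVP in the gas phase of 14.2 kcal/mol above the complex of the two partners, with 2.13 Å for C8-C2 (bond order 0.37), 2.13 Å for O5-C9 (0.32).

How high is the barrier? The step has a 14.2 kcal/mol barrier at B3LYP-D3(BJ)/def2-SVP in the gas phase, in electronic energy, above the complex of the two partners. Beside it I set a 17.7 kcal/mol barrier at ωB97M-V/def2-TZVP//B3LYP-D3(BJ)/def2-SVP in the gas phase, in electronic energy, above the complex of the two partners.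

How far have the bond changes come at the transition state? Judged by how far the bond changes have come at the transition state, 33% on average (under 40% early, over 60% late), the transition state is early; the per cent of the stretch says where it lies on the way, which is another measure. Along the path the bonds change in one stage.

I go on along the path. My eyes stay on C8 and C2, then on O5 and C9. The point at 75% of the stretch of the path in which the bonds change has an electronic energy at B3LYP-D3(BJ)/def2-SVP in the gas phase of 8.0 kcal/mol below the complex of the two partners, with 1.67 Å for C8-C2 (bond order 0.86), 1.78 Å for O5-C9 (0.75).

At 75% of that stretch the path is not yet at its end: the energy there lies 33.6 kcal/mol above the minimum at the product end of the path. The full path carries a reaction energy of -41.6 kcal/mol at B3LYP-D3(BJ)/def2-SVP in the gas phase, in electronic energy, between the minima at the two ends of the path.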